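`CC(=O)O[C:5]([CH:6]=[CH2:8])=[CH2:3].N#C[C:2](C#N)=[CH2:9]`

Note to self: start from the ring of reacting atoms at the saddle point, six atoms running C3, C5, C6, C8, C9, C2. The step itself: `CC(=O)O[C:5]([CH:6]=[CH2:8])=[CH2:3].N#C[C:2](C#N)=[CH2:9]>>CC(=O)O[C:5]1=[CH:6][CH2:8][CH2:9][C:2](C#N)(C#N)[CH2:3]1`. The step drawn here, read from left to right, is a Diels-Alder reaction.

Now read the drawing. The diene `[CH2:8]=[CH:6][C:5](=[CH2:3])OC(C)=O` carries the ester group through oxygen on C5, and the partner `[CH2:9]=[C:2](C#N)C#N` carries both cyano groups on C2. Two bonds form: C8-C9 and C3-C2. C6-C5 rises to a double bond. C8-C6, C5-C3 and C9-C2 each drop to a single bond. The product `CC(=O)O[C:5]1=[CH:6][CH2:8][CH2:9][C:2](C#N)(C#N)[CH2:3]1` has a ring of six carbons, with C5 still bearing the ester group and C2 still bearing both cyano groups.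

The saddle point and the minima on both sides were optimised at B3LYP-D3(BJ)/def2-SVP in the gas phase, and every other level in these notes is a single point on those geometries. Open questions for later me: what does each single point do to the barrier, how high is the barrier at each level, and what is the reaction energy at each? For these notes, here the level is B3LYP-D3(BJ)/def2-SVP in the gas phase, energies are told in electronic energy and a barrier is measured from the separated molecules, save where something else is named.

Shifts come before barriers. Start with the level that keeps the basis set of the geometry's own level. Going from B3LYP-D3(BJ)/def2-SVP to B3LYP/def2-SVP//B3LYP-D3(BJ)/def2-SVP, in electronic energy in the gas phase, raises the barrier, counted from the separated molecules, by 11.4 kcal/mol. Next, the level that changes the basis set too. Going from B3LYP-D3(BJ)/def2-SVP to M06-2X/6-31G(d)//B3LYP-D3(BJ)/def2-SVP, in electronic energy in the gas phase, raises the barrier, counted from the separated molecules, by 2.3 kcal/mol.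

With both shifts written down, the barriers themselves are next, in the same order of levels, with the geometry's own level at the head. Keeping the structures of the saddle point and of the minima on both sides as B3LYP-D3(BJ)/def2-SVP gave them, the barrier in electronic energy above the separated molecules in the gas phase is 5.4 kcal/mol at B3LYP-D3(BJ)/def2-SVP, 16.8 kcal/mol at B3LYP/def2-SVP and 7.7 kcal/mol at M06-2X/6-31G(d).

Last question: what is the reaction energy at these same three levels, in the same order? The step comes with a -45.7 kcal/mol reaction energy between the separate, relaxed molecules of the two sides, in electronic energy at B3LYP-D3(BJ)/def2-SVP in the gas phase. Beside it stands a -37.1 kcal/mol reaction energy between the separate, relaxed molecules of the two sides, in electronic energy at B3LYP/def2-SVP//B3LYP-D3(BJ)/def2-SVP in the gas phase. The third value is a -52.6 kcal/mol reaction energy between the separate, relaxed molecules of the two sides, in electronic energy at M06-2X/6-31G(d)//B3LYP-D3(BJ)/def2-SVP in the gas phase.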